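`COC(=O)[C:6]([C:7](CC#N)=[CH2:9])=[N+:2]=[N-:8]`

Begin with the bonds you have to make and break: C9-N8 has to be made, and you can find both of its atoms in this reaction: `COC(=O)[C:6]([C:7](CC#N)=[CH2:9])=[N+:2]=[N-:8]>>COC(=O)[C:6]1=[C:7](CC#N)[CH2:9][N:8]=[N:2]1`. The step drawn here, read from left to right, is a 1,5-electrocyclisation of a vinyldiazo compound to a 3H-pyrazole. What does the reactant carry? C6 bears the diazo unit, with N2 as the central nitrogen, formally positive, and N8 as the terminal nitrogen, formally negative. What else sits on C6? The methyl ester group, and C7. C7 bears a cyanomethyl group and is joined by a double bond to C9, a terminal methylene carbon. Where do the changes fall? C9-N8 forms, C9-C7 and C6-N2 drop to single bonds, and C7-C6 rises to a double bond. Does any bond break outright? None does in the drawing. What is new in the product? A five-membered ring, closed through N8 and C9, with C9 now a ring methylene carbon and with no formal charges left on the nitrogens. Electronic energies in the gas phase, barriers from the reactant at its lowest located minimum; both levels on geometries from B3LYP-D3(BJ)/def2-SVP. -0.3 kcal/mol: by so much this step's barrier moves from B3LYP/def2-SVP, 27.9 kcal/mol, to B3LYP-D3(BJ)/def2-SVP, 27.6 kcal/mol. That move has a median of -0.3 kcal/mol in its class (65 steps computed alike) and runs from -0.7 kcal/mol to -0.1 kcal/mol in eight of ten: this step lies inside that span. A small median move, -0.3 kcal/mol: the allowance is what to mind; what carries over to a next step computed alike is the barrier at B3LYP/def2-SVP plus the class's median, with an allowance of 0.4 kcal/mol, as an estimate of the barrier at B3LYP-D3(BJ)/def2-SVP: the sum lay that near in eight of ten or more of the steps counted. On this step itself the barrier at B3LYP/def2-SVP lies 0.3 kcal/mol from the one at B3LYP-D3(BJ)/def2-SVP; the median added brings it to 27.6 kcal/mol, 0.0 kcal/mol away: within the allowance. This step is itself among the 65 steps counted.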